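`CC(=O)[C:1]#[N+:8][N-:5]C.c1csc([CH:9]=[O:2])c1`

An acetyl group sits on C1, and C1 is joined by a triple bond to N8. N8 carries a formal plus charge and is bonded to N5, which carries a formal minus charge and a methyl group. So the reacting chain of this partner, `CC(=O)[C:1]#[N+:8][N-:5]C`, runs C1, N8, N5, with a carbonyl group right next to one end and a methyl group on the other. The other partner, `c1csc([CH:9]=[O:2])c1`, is an aldehyde: C9 bears one hydrogen and a thiophene ring, joined at the ring carbon next to sulfur, and C9 is double-bonded to O2.

The step as drawn is `CC(=O)[C:1]#[N+:8][N-:5]C.c1csc([CH:9]=[O:2])c1>>CC(=O)[C:1]1=[N:8][N:5](C)[C@H:9](c2cccs2)[O:2]1`. The step drawn here, read from left to right, is a 1,3-dipolar cycloaddition of a nitrile imine to a carbonyl group.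

Reading across the arrow, two bonds form: C1-O2 and N5-C9. O2-C9 drops to a single bond. C1-N8 is drawn triple on the left and double on the right. The acetyl group stays on C1, the methyl group stays on N5, and the thiophene ring and the hydrogen stay on C9, which is a stereocentre as drawn on the right. A ring of five atoms closes, holding C1, N8, N5, C9 and O2, with O2 between C1 and C9 and N5 between N8 and C9.

The level is B3LYP-D3(BJ)/def2-SVP in the gas phase and the energies are given in electronic energy, unless something else is named; a barrier is counted from the complex of the two partners. By bond order is meant the Wiberg bond order in the IAO basis.

Start with the gaps between C1 and O2 and between N5 and C9 on the climb. 24% into the stretch of the path in which the bonds change, the electronic energy at B3LYP-D3(BJ)/def2-SVP in the gas phase stands at 9.9 kcal/mol above the complex of the two partners; C1-O2 is 2.34 Å long (bond order 0.09), N5-C9 is 2.40 Å long (0.13).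

Where does the transition state lie? The transition state comes at 47% of the stretch of the path in which the bonds change. How high does the path go there? The calculation puts the climb at a 12.7 kcal/mol barrier in electronic energy above the complex of the two partners at B3LYP-D3(BJ)/def2-SVP in the gas phase; beside it stands a 13.1 kcal/mol barrier in electronic energy above the complex of the two partners at ωB97M-V/def2-TZVP//B3LYP-D3(BJ)/def2-SVP in the gas phase.

How far have the two forming bonds come at that saddle point? The two forming bonds have made 28% of their change in bond order at the transition state, on average: by that measure (under 40% early, over 60% late) it is early; where it lies on the way, in per cent of the stretch, is another measure. Along the path the bonds change in one stage.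

Then look again at the same pair, C1-O2 and N5-C9. 50% into the stretch of the path in which the bonds change, the electronic energy at B3LYP-D3(BJ)/def2-SVP in the gas phase stands at 12.6 kcal/mol above the complex of the two partners; C1-O2 is 2.01 Å long (bond order 0.31), N5-C9 is 2.17 Å long (0.31). The point at 50% of that stretch is not the path's end: its energy stands 44.4 kcal/mol above the minimum at the product end of the path. For the step as a whole, the calculation gives a -31.8 kcal/mol reaction energy in electronic energy between the minima at the two ends of the path at B3LYP-D3(BJ)/def2-SVP in the gas phase. On the same geometries the more reliable ωB97M-V/def2-TZVP gives this step a reaction energy of -41.5 kcal/mol.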